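Take the reaction as drawn, `CS[C@]1(C)C[C@@H:2]2[CH:8]=[N:9][C@H:4]1[N:5]=[N:6]2>>CS[C@]1(C)C[CH:2]=[CH:8][N:9]=[CH:4]1.[N:6]#[N:5]`, and start with the groups on and around the reacting atoms. C4 carries one hydrogen and two nitrogens, N5 and N9. Its remaining neighbour is the quaternary carbon that bears the methylthio group and a methyl group. C2 carries one hydrogen and N6, and its other two neighbours are a methylene group and C8. C8 is a methine carbon, joined to N9 by a double bond. N9 carries no hydrogen and sits between C8 and C4. N5 and N6 are joined to each other by a double bond, and this azo unit bridges C2 and C4.

You are looking at a bicyclic molecule. The ring that carries the methylthio group has six atoms as drawn. Its atoms are the methylene carbon, C2, C8, N9, C4 and the quaternary carbon. On the right of the arrow you find two species, `CS[C@@]1(C)C=NC=CC1` and `N#N`.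

What must change? C2-N6 breaks and N5-C4 breaks. The azo unit leaves as dinitrogen, and N6-N5 rises to a triple bond. In the ring that remains, C2-C8 rises to a double bond, C4-N9 rises to a double bond and N9-C8 drops to a single bond. The methylene group and the carbon with the methylthio and methyl groups stay as they are.

As drawn, from left to right, this step is a retro-Diels-Alder loss of dinitrogen from the bicyclic adduct of an azine and an alkene.

What would you predict from these structures alone? The forecaster assumed that the extrusion would be concerted without being synchronous. It reasoned that the two bridge bonds would differ. It thought that positive character developing at C4 should be stabilized by the lone pair on N9. It judged that C2 would have less stabilization to offer as a plain methine. The forecaster expected N5-C4 to run ahead of C2-N6 for these reasons. And the height of the climb? It reasoned that the barrier would have to pay for two sigma bonds stretching against the bridge geometry. It pictured a central transition state with both bridge bonds lengthened. It expected the path to run in one stage.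

Now you follow the path itself. Unless something else is named, an energy here is an electronic energy at B3LYP-D3(BJ)/def2-SVP in the gas phase, and a barrier is counted from the minimum at the reactant end of the path. The charges are IAO charges and the bond orders are of Wiberg's kind, in the IAO basis.

What is there to look at in the molecule? The two bridge bonds, one to each bridgehead carbon. 4% into the stretch of the path in which the bonds change, the electronic energy at B3LYP-D3(BJ)/def2-SVP in the gas phase stands at 1.8 kcal/mol above the minimum at the reactant end of the path; C2-N6 is 1.61 Å long (bond order 0.84), N5-C4 is 1.60 Å long (0.84).

Keep your eye on the energy next. Where is the top of the climb? The transition state lies at 25% of the stretch of the path in which the bonds change. The blind forecast that the transition state would be central does not hold: judged by how far the bond changes have come, the transition state is early.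

How high is that top? The calculation gives a barrier in electronic energy above the minimum at the reactant end of the path at B3LYP-D3(BJ)/def2-SVP in the gas phase that comes to 6.1 kcal/mol. Beside it stands a barrier in electronic energy above the minimum at the reactant end of the path at ωB97M-V/def2-TZVP//B3LYP-D3(BJ)/def2-SVP in the gas phase that comes to 9.3 kcal/mol. As for the height, the blind forecast of 33.0 kcal/mol for the barrier in electronic energy above the minimum at the reactant end of the path at B3LYP-D3(BJ)/def2-SVP in the gas phase came out 26.9 kcal/mol too high.

Now the sequence of the two bridge bonds. Do they go one after the other? C2-N6 is half changed at 33% of the stretch of the path in which the bonds change, and N5-C4 is half changed at 35% of that stretch. One more look at the pair: C2-N6 and N5-C4 are about equally far along at the transition state. The blind forecast that N5-C4 would change before C2-N6 along the path does not hold: along the path C2-N6 and N5-C4 change together.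

And the shape of the whole path? The forecast that the path would run in one stage holds: the path has a single stage.

Go on now to the last point worth reading in this stretch. What is left of the two bridge bonds there? 95% into the stretch of the path in which the bonds change, the electronic energy at B3LYP-D3(BJ)/def2-SVP in the gas phase stands at 24.5 kcal/mol below the minimum at the reactant end of the path; C2-N6 is 2.52 Å long (bond order 0.05), N5-C4 is 2.42 Å long (0.06). At 95% of that stretch the path is not yet at its end: the energy there lies 12.8 kcal/mol above the minimum at the product end of the path. The step as a whole has a reaction energy of -37.3 kcal/mol in electronic energy between the minima at the two ends of the path at B3LYP-D3(BJ)/def2-SVP in the gas phase.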